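In `C=[C:4]=[C:1](C)/[N:9]=[C:6](\C)O>>C=[C:4]1[C:1](C)=[N:9][C:6]1(C)O`, C6-C4 has to be made, but what has to happen to C1-C4, C1-N9 and C6-N9?

The steps classed with this one are steps that start from one molecule, taken from a public data set and computed anew; they share one pattern of bonds with it: a carbon-carbon bond forms, a carbon-nitrogen single bond becomes a double bond, a carbon-carbon double bond becomes a single bond and a carbon-nitrogen double bond becomes a single bond.

Of a structure only the changing bonds, and which of them have an atom in common, decide on membership; 10 non-hydrogen atoms is the largest member's size.

Good question; let us start at the methylene end of the reactant and read along the chain. The reactant is an allene joined through nitrogen to a carbon that bears a hydroxyl group. Its terminal methylene carbon is double-bonded to C4, and C4, which carries no hydrogen, is double-bonded to C1 as well. C1 carries a methyl group and a single bond to N9. N9 is double-bonded to C6 and bears no group beyond these two carbons. C6 carries a methyl group and the hydroxyl group. The four reacting atoms are C1, C4, C6 and N9, and in the reactant C4 and C6 are linked only through C1 and N9. Now to your question. C6-C4 forms, and it is the one new bond. The other three bonds change their order: C1-C4 drops to a single bond, C1-N9 rises to a double bond, and C6-N9 drops to a single bond. What is new in the product is a four-membered ring of C4, C1, N9 and C6, in which C6 now bears four single bonds and C4 holds the methylene carbon by its one double bond.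

One level throughout, B3LYP-D3(BJ)/def2-SVP, gas phase, geometries and harmonic frequencies included; in this class one molecule passes through the saddle point; each barrier is taken from the minimum at the reactant end of the path.

At absolute zero the vibrations still hold energy, the zero-point energy; its change up to the saddle point corrects the electronic barrier.

With zero-point energy the barrier of this step reads 32.0 kcal/mol, in electronic energy 32.8 kcal/mol: they differ by the correction, -0.8 kcal/mol.

-0.9 kcal/mol is the median correction over 190 of the class's steps, and -1.7 kcal/mol to -0.4 kcal/mol holds four in five of them; the step told here lies inside that range.

With only the electronic barrier of a further step in hand: take off 0.9 kcal/mol, keep 0.8 kcal/mol as margin; at least four of five counted steps lay inside.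

Checked on this step itself: 31.9 kcal/mol from the rule, 32.0 kcal/mol from the calculation, a distance of 0.1 kcal/mol, inside the margin.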